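A: Start with the drawn reactant, `C[C@@:6]1([CH:8]=O)[CH:5]=[CH:7][CH:3]=[C:4]1C(F)F`. It holds a ring of five carbons. C6 is the saturated ring carbon, and it carries a methyl group and a formyl group, whose carbon is C8.

B: What sits next to C6?

A: Two ring neighbours. C5 bears a hydrogen, and C4 bears the difluoromethyl group. C5 is double-bonded to C7, C4 is double-bonded to C3, and C7 and C3 are joined to each other.

B: Then C8 has two places to go?

A: Yes, one on each side of C6. The shift away from the group is drawn as `C[C@@:6]1([CH:8]=O)[CH:5]=[CH:7][CH:3]=[C:4]1C(F)F>>C[C:6]1=[C:4](C(F)F)[CH:3]=[CH:7][C@H:5]1[CH:8]=O`. There C8-C5 forms and C8-C6 breaks, C6-C4 and C7-C3 rise to double bonds, and C5-C7 and C3-C4 drop to single bonds. Its product is `C[C:6]1=[C:4](C(F)F)[CH:3]=[CH:7][C@H:5]1[CH:8]=O`, with the formyl group on C5. The shift onto the substituted carbon is drawn as `C[C@@:6]1([CH:8]=O)[CH:5]=[CH:7][CH:3]=[C:4]1C(F)F>>C[C:6]1=[CH:5][CH:7]=[CH:3][C@:4]1(C(F)F)[CH:8]=O`. There C8-C4 forms and C8-C6 breaks, C6-C5 and C3-C7 rise to double bonds, and C4-C3 and C7-C5 drop to single bonds. Its product is `C[C:6]1=[CH:5][CH:7]=[CH:3][C@@:4]1([CH:8]=O)C(F)F`, with the formyl group and the difluoromethyl group both on C4.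

B: The same bond breaks on both sides, and the receiving carbon is what differs. What would one guess from the structures alone?

A: The forecaster pictured C8 as an electrophilic carbon that would draw electron density from the ring. It reasoned that a receiving carbon rich in density should make the new bond easier to form. It thought that the difluoromethyl group would pull density away from C4. It argued that building a quaternary carbon at C4 should add a further penalty to that path. The forecaster expected that the shift away from the group would have the lower barrier. Barriers are counted from the reactant at its lowest located minimum; unless something else is named they are given in electronic energy, in the gas phase, at ωB97M-V/def2-TZVP//B3LYP-D3(BJ)/def2-SVP. On the two barriers, the blind forecast that the shift away from the group path would have the lower barrier does not hold: the barrier in electronic energy above the reactant at its lowest located minimum at ωB97M-V/def2-TZVP//B3LYP-D3(BJ)/def2-SVP in the gas phase on the shift away from the group path, 14.7 kcal/mol, and that on the shift onto the substituted carbon path, 14.3 kcal/mol, are about the same.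

B: Turn to the transition states. How far has the new bond come on each side?

A: Bond orders are Wiberg bond orders in the IAO basis and charges are IAO charges, at B3LYP-D3(BJ)/def2-SVP. C8-C5 has made 47% of its change in bond order at the transition state of the shift away from the group path, and C8-C4 has made 47% of its change in bond order at the transition state of the shift onto the substituted carbon path. The transition state is central in both paths.

B: And the bond that breaks, along with the two carbons it joins?

A: The two paths are about the same in the share of its change in bond order that C8-C6 has made, the charge on C8 and the charge on C6, all at the transition state.

B: How wide is the gap between the two barriers?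

A: The barrier in electronic energy above the reactant at its lowest located minimum at ωB97M-V/def2-TZVP//B3LYP-D3(BJ)/def2-SVP in the gas phase of the shift onto the substituted carbon path and that of the shift away from the group path lie 0.4 kcal/mol apart, which counts as about the same. The shift onto the substituted carbon path and the shift away from the group path lie too close to name a winner.

B: The receiving carbons are the atoms left to compare. What charges do they carry?

A: The calculation puts a charge of -0.14 e on C5 at the transition state of the shift away from the group path beside a charge of -0.04 e on C4 at the transition state of the shift onto the substituted carbon path.

B: What of the two products?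

A: Both keep the ring of five carbons, and each holds the formyl group on a saturated ring carbon. For the whole step, the reaction energy in electronic energy between the separate, relaxed molecules of the two sides at ωB97M-V/def2-TZVP//B3LYP-D3(BJ)/def2-SVP in the gas phase on the shift away from the group path, -0.5 kcal/mol, and that on the shift onto the substituted carbon path, -0.5 kcal/mol, are about the same.

B: Last, the barriers at the level used for the geometries. What do they come to?

A: The barrier in electronic energy above the reactant at its lowest located minimum at B3LYP-D3(BJ)/def2-SVP in the gas phase on the shift away from the group path, 14.7 kcal/mol, and that on the shift onto the substituted carbon path, 13.8 kcal/mol, are about the same.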